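Question: how does this imidoyl azide become a tetrazole, and how high is the barrier of that step?

Read from the left side of `C/[C:3]([N:8]=[N+:2]=[N-:5])=[N:7]\c1ccc(-c2ccoc2)cc1>>C[c:3]1[n:8][n:2][n:5][n:7]1-c1ccc(-c2ccoc2)cc1`, C3 carries a methyl group, a double bond to N7 and a single bond to N8. N7 carries the aryl group, a six-membered carbon ring with a furan ring at its para position. N8 begins the azide chain: it is double-bonded to N2, which bears the formal positive charge, and N2 is double-bonded to N5, which bears the formal negative charge. The methyl and aryl groups are drawn on the same side of the double bond at C3, which leaves the azide chain on the side of N7 that bears no group.

Now trace the atoms in sequence: N7, C3, N8, N2, N5. They make an open chain whose two ends are N7 and N5, and a bond between those ends closes a ring. The right side shows exactly that: `C[c:3]1[n:8][n:2][n:5][n:7]1-c1ccc(-c2ccoc2)cc1` is a tetrazole, a five-membered ring of one carbon and four nitrogens, with the methyl group on C3 and the aryl group on N7. So N7-N5 forms, and it is the one new bond of the step; nothing breaks. C3-N8 rises to a double bond and N7-C3 drops to a single bond, so the double bond at C3 changes its partner from N7 to N8; N8-N2 also drops to a single bond. The formal charges on N2 and N5 are gone in the product, which has none drawn anywhere. The methyl group, the aryl group and its furan ring keep all their bonds, and the whole change lies in the chain. The end of the azide chain closes onto the imine nitrogen. What remains is the height of the barrier.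

Energies are electronic, at B3LYP-D3(BJ)/def2-SVP; the barrier is counted from the minimum at the reactant end of the path; each number in a solvent rests on single points at the gas-phase geometries and is set against the gas phase; 0.5 kcal/mol or less counts as about the same. The calculation finds a barrier of 14.0 kcal/mol in the gas phase. Acetonitrile lowers the barrier by 0.6 kcal/mol in the conductor-like model and lowers it by 1.3 kcal/mol in SMD. Toluene lowers the barrier by 0.3 kcal/mol in the conductor-like model and lowers it by 1.0 kcal/mol in SMD: the first counts as about the same as in the gas phase. In the conductor-like model the barrier comes out about the same in acetonitrile and in toluene: 0.3 kcal/mol apart. By charge is meant the IAO charge. The labelled atoms are the carbon C3, the imine nitrogen N7 and the azide nitrogens N8, N2 and N5, and the bonds that change at them are N7-N5, which forms, C3-N8, which rises to a double bond, N7-C3 and N8-N2, which drop to single bonds, and N2-N5. The labelled atoms bear 0.26 e less charge, whatever its sign, at the transition state than at the reactant end of the path. In every 100 steps computed alike whose labelled atoms bear over 0.10 e less charge, signs aside, at the transition state, acetonitrile in the conductor-like model lowers the barrier in 31, raises it in 34 and leaves it about the same in 35: this step belongs to the 31 with the lower barrier; in SMD acetonitrile lowers this step's barrier.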